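A: `[Pd+:2]([c:5]1cccc(C(=O)c2cc(C)ccc2OCc2nnco2)c1)(<-[P:6](C(C)(C)C)(C(C)(C)C)C(C)(C)C)<-[OH:3][B-:4](O)(O)[c:1]1cccs1>>[Pd:2]([c:5]1cccc(C(=O)c2cc(C)ccc2OCc2nnco2)c1)(<-[P:6](C(C)(C)C)(C(C)(C)C)C(C)(C)C)([c:1]1cccs1)<-[OH:3][B:4](O)O`

B: Begin at the far end. A five-membered ring holds one oxygen and two adjacent nitrogens, and a methylene links it to an ether oxygen on a benzene ring.

A: That benzene ring also carries a methyl group, and a ketone joins it to a second benzene ring. Carbon C5 of the second ring is bonded to Pd2, the metal we were walking toward.

B: What else sits on Pd2?

A: Two donors, each drawn with an arrow, and each gives both its electrons to the metal. P6 belongs to tri-tert-butylphosphine. The other donor is O3, a hydroxyl oxygen bonded to B4.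

B: And what sits on boron?

A: B4 holds O3, two further hydroxyl groups and C1, the ring carbon next to sulfur in a five-membered aromatic ring. The start carries a negative charge on B4 and a positive charge on Pd2, and the end drawing shows neither charge.

B: Which group travels, and which bonds change?

A: What happens here is a transmetalation, in which an aryl group moves from boron to palladium. Here the travelling group is the sulfur ring. Pd2-C1 forms and C1-B4 breaks. Only this step of the coupling was computed, starting from the bound boronate.

B: The drawing leaves the geometry open. How are the groups arranged around Pd2 at the top of the path?

A: At the transition state C1 stands opposite P6, and O3 opposite C5. The angle P6-Pd2-C1 is 178° at the transition state and 176° in the form it reaches. At the transition state the angle C1-Pd2-O3 comes to 72°; it is 64° in the form it leaves and 84° in the form it reaches.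

B: How far along is C1 on its way from one atom to the other?

A: Pd2-C1 moves from 2.35 Å through 2.11 Å at the transition state to 2.03 Å. C1-B4 is 1.65 Å in the form it leaves and 2.03 Å at the transition state.

B: What happens at boron, and at the carbon that stays on the metal?

A: In the form it leaves the sum of the three oxygen-boron-oxygen angles at B4 is 331°, at the transition state 346°, in the form it reaches 360°. In the form it leaves B4-O3 is 1.53 Å, at the transition state 1.46 Å, in the form it reaches 1.39 Å. Pd2-C5 is 1.96 Å in the form it leaves, 1.97 Å at the transition state and 1.97 Å in the form it reaches.

B: And the energies?

A: The medium is the gas phase, the energy electronic, the zero the starting minimum. The path climbs a 7.5 kcal/mol barrier. The neural network potential OrbMol v2 stands in for ωB97M-V/def2-TZVPD throughout; only one starting conformer was followed.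

B: Where does it finish?

A: Counted from the start, the final form is 8.2 kcal/mol lower. From there the path carries a return barrier of 15.7 kcal/mol.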